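`FC(F)[C:1]#[N+:8][S-:6].C[C:4](C)=[CH:5]c1ccoc1>>C[C:4]1(C)[S:6][N:8]=[C:1](C(F)F)[C@H:5]1c1ccoc1`

`C[C:1]#[N+:8][S-:6].C[C:4](C)=[CH:5]c1ccoc1>>C[C:1]1=[N:8][S:6][C:4](C)(C)[C@H:5]1c1ccoc1`

As drawn, from left to right, either reaction is a 1,3-dipolar cycloaddition of a nitrile sulfide to an alkene.

The two structures differ at one place: the group on C1 of the nitrile sulfide, which is difluoromethyl in the difluoromethyl member and methyl in the methyl member. In each member the nitrile sulfide is a chain of three atoms, C1, N8 and S6, with C1 triply bonded to N8, a formal positive charge on N8 and a formal negative charge on S6. The alkene partner is the same molecule in both reactions. Its C4 carries two methyl groups, its C5 carries one hydrogen and a furan ring attached through a ring carbon, and C4 and C5 are joined by a double bond. Two bonds form in each reaction: C1-C5 and S6-C4. No bond breaks as drawn. C5-C4 drops to a single bond, and C1-N8, triple in the nitrile sulfide, is drawn double in the product. The varied group sits directly on a reacting atom: C1 is one end of the new bond C1-C5, and the group's own bonds stay as drawn. Each product is a five-membered ring of C1, N8, S6, C4 and C5 with its one ring double bond between C1 and N8. In that ring C4 keeps its two methyl groups, C5 keeps the furan ring and its hydrogen, and C1 keeps the varied group.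

Electronic energy and the gas phase hold for every barrier here; gaps of 1.0 kcal/mol or less are left uncalled; the energies at both levels rest on the geometries optimised at B3LYP-D3(BJ)/def2-SVP; for either member a barrier is the height above the separated molecules. The barriers at B3LYP-D3(BJ)/def2-SVP are 2.2 kcal/mol for the difluoromethyl member and 6.6 kcal/mol for the methyl member; between the two lies a gap of 4.4 kcal/mol, the difluoromethyl member being the lower. At B3LYP-D3(BJ)/def2-TZVP, the difluoromethyl member has a barrier of 6.2 kcal/mol and the methyl member one of 9.5 kcal/mol; between the two lies a gap of 3.3 kcal/mol, the difluoromethyl member being the lower. From B3LYP-D3(BJ)/def2-SVP to B3LYP-D3(BJ)/def2-TZVP the difluoromethyl member's barrier moves by +4.0 kcal/mol and the methyl member's by +2.9 kcal/mol; with its sign, as the methyl member's barrier less the difluoromethyl member's, the gap reads +4.4 kcal/mol and then +3.3 kcal/mol: a move of 1.1 kcal/mol. Taking the counted pairs of the class together, 522 pairs of 364 reactions, the sizes of the moves have these medians: 2.7 kcal/mol for a barrier, 0.4 kcal/mol for a gap; for eight of ten gaps the move is 0.8 kcal/mol or less; counted over the 284 pairs whose gap is called at B3LYP-D3(BJ)/def2-SVP: the same order at B3LYP-D3(BJ)/def2-TZVP in 254, the other order in none, too close to call in 30; this pair is among those counted. As for a further pair of this class, the gap at B3LYP-D3(BJ)/def2-TZVP is estimated as the gap at B3LYP-D3(BJ)/def2-SVP, plus or minus 0.8 kcal/mol in eight cases of ten; the barriers themselves move at least twice as far: 2.7 kcal/mol in the median against 0.4 kcal/mol; these numbers are on the change of level alone, not on how true either level is. This pair's gap moves by 1.1 kcal/mol, beyond the 0.8 kcal/mol that eight of ten keep; the difluoromethyl member has the lower barrier at B3LYP-D3(BJ)/def2-SVP and at B3LYP-D3(BJ)/def2-TZVP alike: the order holds.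

How often such an estimate holds was counted on some computed cases of the class; for further cases it may hold less often.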